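What the forecaster could see was the pair of drawn structures, the list of bonds that change, and the question asked; what it could not see was any number from the calculation. The reactant is `N/[CH:7]=[C:4](/O)C[C:9](O)=[O:5]`, an open chain in which C7 bears the amino group, C4 bears a hydroxyl group, and a methylene group links C4 to the acid carbon C9. The product is `N[CH:7]1[O:5][C:9]2(O)C[C:4]21O`. Two new bonds appear in it. C9-C4 forms, and with the methylene group already in place this gives a ring of three carbon atoms. C7-O5 forms, which gives a ring of four atoms made of C7, O5, C9 and C4. In the same step C4-C7 drops to a single bond, and C9-O5 drops to a single bond. The reacting atoms at the saddle point form a ring of four atoms.

From these structures the forecaster reasoned toward four guesses. The forecaster argued that the small fused bicycle gives up two pi bonds with nothing in return (a mistake, since new sigma bonds form in their place), so the step should be strongly uphill. It reasoned that the transition state should therefore be late. The forecaster thought that the amino group on C7 and the hydroxyl group on C4 would make C4 the nucleophilic centre (mistakenly in the case of the hydroxyl group, which donates toward C7), and it thought that C9 would be the electrophile. On these grounds C9-C4 was expected to be the more advanced of the two new bonds at the saddle point, while O5 was expected to close onto C7 as the second event, at a longer distance. The forecaster held that a four-centre closure of this kind would be disfavoured as a synchronous process. The barrier was accordingly expected to be very high for a single step.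

The geometry comes first. At the saddle point the calculation gives lengths of 1.57 Å for C9-C4 and 2.20 Å for C7-O5 at the transition state, against a C9-C4 distance of 1.52 Å at the product end of the path and a C7-O5 distance of 1.49 Å. A note on terms is needed for what comes next: by bond order is meant the Wiberg bond order in the IAO basis, by charge the IAO charge, at B3LYP-D3(BJ)/def2-SVP. On that footing, the bond order of C9-C4 at the transition state, 0.72, is larger than that of C7-O5, 0.23. Counted against the product values, C9-C4 has covered 82% of the way to its product bond order at the transition state, whereas C7-O5 has covered 27% of the way to its product bond order. As for the sequence, along the path C9-C4 changes before C7-O5, and the path has a single stage. The calculation also gives a synchronicity of 0.49 at the transition state. The charges locate the polarisation: the calculation gives a charge of -0.47 e on O5 at the reactant end of the path and a charge of -0.07 e on C7, and then a charge of -0.68 e on O5 at the transition state and a charge of 0.17 e on C7. The motion across the saddle point has a single imaginary frequency of 645i cm-1, and of the stretching of the two forming bonds in the imaginary mode, C7-O5 makes up 66%.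

The energies need a convention: unless something else is named, an energy here is an electronic energy at M06-2X/def2-TZVP on geometries from B3LYP-D3(BJ)/def2-SVP in the gas phase, and a barrier is counted from the minimum at the reactant end of the path. The calculation gives a barrier of 71.6 kcal/mol in electronic energy above the minimum at the reactant end of the path at M06-2X/def2-TZVP//B3LYP-D3(BJ)/def2-SVP in the gas phase. For the step as a whole it gives a reaction energy of 47.8 kcal/mol in electronic energy between the minima at the two ends of the path at M06-2X/def2-TZVP//B3LYP-D3(BJ)/def2-SVP in the gas phase.

The verdicts can now be taken item by item. On the height of the climb, the blind forecast of 55.0 kcal/mol for the barrier in electronic energy above the minimum at the reactant end of the path at M06-2X/def2-TZVP//B3LYP-D3(BJ)/def2-SVP in the gas phase came out 16.6 kcal/mol too low. On the place of the saddle point along the path, where the two forming bonds have made 55% of their change in bond order on average at the transition state, the blind forecast that the transition state would be late does not hold: the saddle point is central. On the carbon-carbon contact, the blind forecast of 1.80 Å for C9-C4 at the transition state came out 0.23 Å too long. On the carbon-oxygen contact, the forecast of 2.20 Å for C7-O5 came out exactly right, which counts as a hit.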